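How high is the barrier of this step, and how far does the number differ from one level of theory to another?

Start with the bonds in `C[B:8](C)[C@H:2]1[CH:4]=[CH:6][C:9](C(F)F)=[CH:7]1>>C[B:8](C)[C@@H:4]1[CH:2]=[CH:7][C:9](C(F)F)=[CH:6]1`: B8-C4 has to form and B8-C2 has to break. B8 carries two methyl groups and is bonded to C2, a member of the five-membered ring of C2, C4, C6, C9 and C7. C9 bears the difluoromethyl group. The drawn double bonds of the ring change places as well: C2-C7 rises to a double bond and C6-C9 rises to a double bond, while C4-C6 drops to a single bond and C9-C7 drops to a single bond. The step drawn here, read from left to right, is a [1,5]-sigmatropic shift of a boryl group around a cyclopentadiene ring. The two sides of this step are mirror images of one molecule, which a drawing without stereo marks does not show: the step is degenerate.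

The saddle point and the minima on both sides were optimised at B3LYP-D3(BJ)/def2-SVP, and each further level below is a single point on those geometries. Two questions are open. How high does the saddle point stand above the reactant? And what does each further level give for that climb? The level is B3LYP-D3(BJ)/def2-SVP in the gas phase and the energies are given in electronic energy, unless something else is named; a barrier is counted from the reactant at its lowest located minimum.

The climb comes out as a 3.8 kcal/mol barrier in electronic energy above the reactant at its lowest located minimum at B3LYP-D3(BJ)/def2-SVP in the gas phase. Now the single points, one functional after another. The first of them brings a 2.8 kcal/mol barrier in electronic energy above the reactant at its lowest located minimum at M06-2X/def2-TZVP//B3LYP-D3(BJ)/def2-SVP in the gas phase. Next comes a 3.6 kcal/mol barrier in electronic energy above the reactant at its lowest located minimum at ωB97M-V/def2-TZVP//B3LYP-D3(BJ)/def2-SVP in the gas phase. The last two share one functional and differ in basis set, and the first of this pair gives a 4.2 kcal/mol barrier in electronic energy above the reactant at its lowest located minimum at ωB97X-D/def2-TZVP//B3LYP-D3(BJ)/def2-SVP in the gas phase. Its partner gives a 4.4 kcal/mol barrier in electronic energy above the reactant at its lowest located minimum at ωB97X-D/6-311+G(d,p)//B3LYP-D3(BJ)/def2-SVP in the gas phase.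

Now the energy between the two sides of the step. The calculation starts here from a reaction energy of -0.1 kcal/mol in electronic energy between the separate, relaxed molecules of the two sides at B3LYP-D3(BJ)/def2-SVP in the gas phase. The single points, in the same order, bring a reaction energy of -0.2 kcal/mol in electronic energy between the separate, relaxed molecules of the two sides at M06-2X/def2-TZVP//B3LYP-D3(BJ)/def2-SVP in the gas phase and a reaction energy of -0.3 kcal/mol in electronic energy between the separate, relaxed molecules of the two sides at ωB97M-V/def2-TZVP//B3LYP-D3(BJ)/def2-SVP in the gas phase. The remaining pair brings a reaction energy of -0.5 kcal/mol in electronic energy between the separate, relaxed molecules of the two sides at ωB97X-D/def2-TZVP//B3LYP-D3(BJ)/def2-SVP in the gas phase and a reaction energy of -0.5 kcal/mol in electronic energy between the separate, relaxed molecules of the two sides at ωB97X-D/6-311+G(d,p)//B3LYP-D3(BJ)/def2-SVP in the gas phase.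

How far does each barrier stand from the one at the level of the geometry? In electronic energy in the gas phase, the change from B3LYP-D3(BJ)/def2-SVP to ωB97M-V/def2-TZVP//B3LYP-D3(BJ)/def2-SVP moves the barrier, counted from the reactant at its lowest located minimum, by 0.2 kcal/mol, which counts as about the same. For the next single point, in electronic energy in the gas phase, the change from B3LYP-D3(BJ)/def2-SVP to ωB97X-D/def2-TZVP//B3LYP-D3(BJ)/def2-SVP moves the barrier, counted from the reactant at its lowest located minimum, by 0.4 kcal/mol, which counts as about the same. And for its partner, in electronic energy in the gas phase, the change from B3LYP-D3(BJ)/def2-SVP to ωB97X-D/6-311+G(d,p)//B3LYP-D3(BJ)/def2-SVP moves the barrier, counted from the reactant at its lowest located minimum, by 0.6 kcal/mol, which counts as about the same.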